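In `C[C:7]([O:1][CH2:6][C:9](c1ccco1)=[CH2:5])=[S:4]>>C[C:7](=[O:1])[S:4][CH2:5][C:9](c1ccco1)=[CH2:6]`, a methyl group sits on C7 and a furyl group sits on C9, attached through the ring carbon next to the ring oxygen. As drawn, from left to right, this step is a [3,3] rearrangement of an O-allylic thiono compound to the S-allylic thiolo compound, drawn as one step. The reactant, `[CH2:5]=[C:9]([CH2:6][O:1][C:7](C)=[S:4])c1ccco1`, is the thiono compound: C7 carries S4 by a double bond and O1 by a single bond, and O1 is joined to the methylene carbon C6. C6 is bonded to C9, and C9 carries the terminal methylene carbon C5 by a double bond. On the product side, S4-C5 is the new bond and O1-C6 is gone. At the carbon that bears the methyl group, C7-O1 rises to a double bond and S4-C7 drops to a single bond. At the carbon that bears the furyl group, C6-C9 rises to a double bond and C9-C5 drops to a single bond. The product, `[CH2:6]=[C:9]([CH2:5][S:4][C:7](C)=[O:1])c1ccco1`, is the thiolo compound: a carbonyl carbon C7 is single-bonded to S4, C5 is the methylene carbon on sulfur, and C6 is the terminal methylene carbon. Both levels are run on one set of geometries, from B3LYP-D3(BJ)/def2-SVP; each reaction energy is taken between the reactant and the product, each at its lowest located minimum; electronic energies in the gas phase are used throughout. At B3LYP-D3(BJ)/def2-SVP this step's reaction energy is -13.4 kcal/mol; at B3LYP-D3(BJ)/def2-TZVP it is -15.5 kcal/mol: the reaction energy shifts by -2.1 kcal/mol. Within the class, over 367 counted steps, the median shift is -2.3 kcal/mol, with eight of ten between -2.7 kcal/mol and -1.8 kcal/mol; this step, one of those counted, lies inside that span. With a further step of this class in hand, the class's rule gives that step's reaction energy at B3LYP-D3(BJ)/def2-TZVP as the one at B3LYP-D3(BJ)/def2-SVP less 2.3 kcal/mol, usually to within 0.5 kcal/mol, that span's farthest reach from its median; the margin tells how well the one level can stand in for the other in this class, not how accurate either is. On this step: -13.4 kcal/mol less 2.3 kcal/mol gives -15.7 kcal/mol; the calculation at B3LYP-D3(BJ)/def2-TZVP has -15.5 kcal/mol, a gap of 0.2 kcal/mol, inside the margin; if the 2.3 kcal/mol is left out, the gap comes to 2.1 kcal/mol.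

How often such an estimate holds was counted on some computed cases of the class; for further cases it may hold less often.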